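As drawn, `CO[CH2:1][C@H:4](C)[O:9][C:5](SC)=[S:2]>>CO/[CH:1]=[CH:4]\C.CS[C:5](=[O:9])[SH:2]` has a methoxy group on one reacting carbon, a methyl group on the other, and a thiocarbonyl sulfur at the end of the chain of reacting atoms. The step drawn here, read from left to right, is a Chugaev elimination. The reactant is an open-chain ester of a dithiocarbonic acid. C1 is a methylene carbon that bears the methoxy group and, among its two hydrogens, H1. Its neighbour C4 is a stereocentre that bears a methyl group, one hydrogen and O9. O9 joins C4 to C5, and C5 also carries a methylthio group and a double bond to S2. The reactant contains no ring. The hydrogen that moves sits on C1. The methyl group on C4 also holds hydrogens, and none of them takes part in this step. The methoxy oxygen is also outside the set of atoms whose bonds change. At the saddle point, the reacting atoms H1, C1, C4, O9, C5 and S2 form a ring of six atoms. The H1-S2 bond forms, while the H1-C1 bond breaks. The C4-O9 bond breaks in the same step. C1-C4 rises to a double bond, O9-C5 rises to a double bond, and C5-S2 drops to a single bond. Two molecules result. One is the enol ether `C/[CH:4]=[CH:1]\OC`, whose new carbon-carbon double bond bears the methoxy group on C1 and the methyl group on C4, drawn on the same side. The other is `CS[C:5](=[O:9])[SH:2]`, in which C5 now bears a double bond to O9 and S2 bears the former H1. Barriers from the reactant at its lowest located minimum, in electronic energy, in the gas phase, on geometries optimised at B3LYP-D3(BJ)/def2-SVP. This step's barrier reads 36.6 kcal/mol at B3LYP-D3(BJ)/def2-SVP and 42.9 kcal/mol at ωB97M-V/def2-TZVP, a move by +6.3 kcal/mol. The 94 steps of its class computed alike show +6.1 kcal/mol in the median for that change, eight of ten between +5.3 kcal/mol and +7.6 kcal/mol: this step lies inside that span. What to allow for on a next step of this class computed alike: 1.5 kcal/mol around the barrier at B3LYP-D3(BJ)/def2-SVP with the class's median added, as in eight of ten or more of these steps. This step's own sum, 42.7 kcal/mol, misses its barrier at ωB97M-V/def2-TZVP by 0.2 kcal/mol: within the allowance; taken as it is, the barrier at B3LYP-D3(BJ)/def2-SVP misses that at ωB97M-V/def2-TZVP by 6.3 kcal/mol; this step is itself among the 94 steps counted.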